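I start with the bonds. I write the step down: `c12c(cccc1)n(/c(=N\N[CH2:8])n2C(=O)C(=O)O)C.O(C([CH:5]=[CH2:7])=O)C>>c1cc2n(C)/c(n(c2cc1)C(C(=O)O)=O)=N\N[CH2:8][CH2:7][CH:5]C(OC)=O`. C8-C7 has to form. C7-C5 turns into a single bond. No bond breaks. What happens here is an addition of a carbon radical to an alkene that bears an acceptor group.

Now the neighbours. C8 is the radical carbon, a methylene end bonded to a nitrogen. That nitrogen bears a hydrogen and is bonded to a second nitrogen, which is double-bonded to a ring carbon. That ring has five atoms, is fused to a benzene ring, and holds two nitrogens: one bears a methyl group, the other an acyl chain ending in a carboxylic acid. C7 is the methylene end of the alkene. C5 is its other carbon, and it bears the ester group. In the product, C5 carries the radical, next to that ester group.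

Three questions, then. How close are C8 and C7 in the transition state? How far has C7-C5 stretched there? How large is the barrier?

I look at C8-C7 in the transition state and in the product: a C8-C7 distance of 2.34 Å in the transition structure and a C8-C7 distance of 1.55 Å at the product end of the path. Then C7-C5, in three pictures: a C7-C5 distance of 1.32 Å at the path's start, a C7-C5 distance of 1.35 Å in the transition state and a C7-C5 distance of 1.48 Å in the path's last minimum.

Now I need an energy: gas-phase electronic energy is meant, measured from the two partners' complex. OrbMol v2 (a neural network potential) provided the energies and geometries. The climb comes out as a barrier of 2.5 kcal/mol. And where does the step finish? The balance is a -22.2 kcal/mol reaction energy, between the minima at either end. The start is one located arrangement of the partners, in one conformer, which need not be the lowest. The potential mimics ωB97M-V in def2-TZVPD. Not drawn is a hydrogen bond at all three points, from a hydroxyl hydrogen of the substrate to a carbonyl oxygen of the methyl acrylate.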